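The tert-butyl member: `CC(C)(C)[N+:4]([B-:6](Cl)(Cl)[CH2:7][CH:5]=[CH2:9])=[CH2:1]>>CC(C)(C)[N:4]([B:6](Cl)Cl)[CH2:1][CH2:9][CH:5]=[CH2:7]`. The 1,3-dioxolan-2-yl member: `Cl[B-:6](Cl)([CH2:7][CH:5]=[CH2:9])[N+:4](C1OCCO1)=[CH2:1]>>Cl[B:6](Cl)[N:4](C1OCCO1)[CH2:1][CH2:9][CH:5]=[CH2:7]`. Read from left to right, both reactions drawn here are of one class: each is a transfer of the allyl group from boron to the imine carbon within the adduct of an allylborane with an imine, over a ring of six, giving an aminoborane.

One change separates the two structures: the group on N4, tert-butyl in the tert-butyl member and 1,3-dioxolan-2-yl in the 1,3-dioxolan-2-yl member. Tert-butyl puts on N4 a carbon carrying three methyl groups; 1,3-dioxolan-2-yl puts there the ring carbon between the two oxygens of a five-membered ring. Everything else is common to both. Each reactant is one molecule with the imine nitrogen bonded to boron: N4 has a formal plus charge and a double bond to the methylene carbon C1, and B6 has a formal minus charge, two chlorines and an allyl chain running C7, C5, C9, with its double bond at C9-C5. Bond changes, for both reactions: C9-C1 forms and C7-B6 breaks; C9-C5 drops to a single bond, C5-C7 rises to a double bond, and N4-C1 drops to a single bond. N4 is at neither end of C9-C1 or C7-B6, but it is next to C1 and to B6, so the varied group sits one atom away from both. Products: neutral aminoboranes in which N4 carries the varied group, B6 with its two chlorines, and C1, which heads a four-carbon chain ending in the C5-C7 double bond.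

Both kinds of energy rest on the geometries computed at B3LYP-D3(BJ)/def2-SVP, and the harmonic frequencies are computed there too; either member's barrier starts from the reactant at its lowest located minimum; every barrier below is computed at B3LYP-D3(BJ)/def2-SVP in the gas phase; a gap is called only where it is larger than 1.0 kcal/mol; zero-point-corrected means that the zero-point energy of the harmonic vibrations is added to the electronic energy. In electronic energy one finds a barrier of 7.9 kcal/mol for the tert-butyl member and of 3.8 kcal/mol for the 1,3-dioxolan-2-yl member; between the two lies a gap of 4.1 kcal/mol, the 1,3-dioxolan-2-yl member being the lower. The tert-butyl member comes to a barrier of 8.4 kcal/mol in the zero-point-corrected energy, the 1,3-dioxolan-2-yl member to one of 4.1 kcal/mol, a gap of 4.3 kcal/mol with the 1,3-dioxolan-2-yl member as the lower. The change from electronic energy to the zero-point-corrected energy moves the tert-butyl member's barrier by +0.5 kcal/mol and the 1,3-dioxolan-2-yl member's by +0.3 kcal/mol: the gap (the 1,3-dioxolan-2-yl member's barrier less the tert-butyl member's) goes from -4.1 kcal/mol to -4.3 kcal/mol and so moves by 0.2 kcal/mol. With 101 pairs of 97 reactions of this class counted, a barrier's move has a median size of 0.3 kcal/mol, a gap's move one of 0.1 kcal/mol, and eight of ten gaps move by no more than 0.2 kcal/mol; where the gap is called in electronic energy, in 71 pairs, the order holds in the zero-point-corrected energy in 69, turns in none and is too close to call in 2; this pair is one of those counted. When a further pair of the class is taken up, the gap in the zero-point-corrected energy is usually found within 0.2 kcal/mol of the gap in electronic energy; against a gap's 0.1 kcal/mol, a barrier's own median move is 0.3 kcal/mol: twice as much or more; these numbers are on the change of the kind of energy alone, not on how true the harmonic treatment is. Worked on this pair: a move of 0.2 kcal/mol, within the allowance of 0.2 kcal/mol; the 1,3-dioxolan-2-yl member has the lower barrier in electronic energy and in the zero-point-corrected energy alike: the order holds.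

How often such an estimate holds was counted on some computed cases of the class; for further cases it may hold less often.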